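Which bonds have to be made and broken in `c1ccc(-[c:8]2[n:7][cH:2][cH:4][n:9][n:6]2)cc1.CS[CH:11]=[CH2:1]>>CS[C@H:11]1[C@@H:4]2[CH:2]=[N:7][C@@:8](c3ccccc3)([N:6]=[N:9]2)[CH2:1]1`? Two bonds form, C8-C1 and C4-C11, and no bond breaks outright. Every other change is a change of order between atoms that stay joined.

Where do the new bonds land on the triazine ring? The ring holds six atoms in the sequence C8, N7, C2, C4, N9, N6: three carbons and three nitrogens. C8 carries the phenyl group and C4 carries a hydrogen. Two atoms lie between them on each way round the ring, N7 and C2 on one side, N6 and N9 on the other, so C8 and C4 stand opposite each other.

Which end of the alkene goes to which ring carbon? C1 is the methylene end, and C11 carries a hydrogen and the methylsulfanyl group. The drawn product joins C1 to C8 and C11 to C4. The methylene end thus sits on the carbon with the phenyl group, and the carbon with sulfur sits on the ring carbon with the hydrogen.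

What becomes of the double bonds? C1-C11 drops to a single bond. C8 and C4 each end with four single bonds, so C8-N7, C8-N6, N9-C4 and C2-C4 drop to single bonds. N6-N9 rises to a double bond, and N7-C2 rises to a double bond.

What does the product look like as drawn? C4 and C8 are its bridgeheads, joined by three bridges of two atoms each: C2 and N7, N9 and N6, C11 and C1. Any two bridges make a six-membered ring, so the bicyclic product holds three such rings. N6 and N9 are both still present.

How high is the saddle point between the complex of the two partners and this bicyclic product?

Each number in a solvent rests on single points at the gas-phase geometries, in electronic energy at B3LYP-D3(BJ)/def2-SVP, and is set against the gas phase; the barrier is counted from the complex of the two partners; up to 0.5 kcal/mol counts as about the same.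

The calculation gives a barrier of 27.4 kcal/mol in the gas phase for this step.

For acetonitrile, the conductor-like model lowers the barrier by 1.4 kcal/mol; SMD lowers it by 1.1 kcal/mol.

For toluene, the conductor-like model lowers the barrier by 0.7 kcal/mol; SMD raises it by 0.2 kcal/mol: the second counts as about the same as in the gas phase.

In the conductor-like model the barrier comes out 0.7 kcal/mol lower in acetonitrile than in toluene.

By charge is meant the IAO charge.

The labelled atoms are C1 and C11 of the alkene and C2, C4, C8, N6, N7 and N9 of the triazine ring; at them C8-C1 and C4-C11 form, C1-C11, C8-N6, C8-N7, N9-C4 and C2-C4 drop to single bonds, and N6-N9 and N7-C2 rise to double bonds.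

The labelled atoms bear about as much charge, whatever its sign, at the transition state as at the reactant end of the path.

Of every 100 steps computed alike whose labelled atoms bear about as much charge, signs aside, at the transition state, acetonitrile in the conductor-like model lowers the barrier in 47, leaves it about the same in 35 and raises it in 18: this step is one of the 47 with the lower barrier; in SMD acetonitrile lowers this step's barrier.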